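Which numbers can be called the barrier of this step, and how high is each of them?

The step is `CC[N:4]=[N+:3]=[N-:6].C[C:8](C1CCC1)=[CH2:7]>>CC[N:4]1[N:3]=[N:6][C@@:8](C)(C2CCC2)[CH2:7]1`. The ethyl group stands on N4, N3 is the central nitrogen and N6 is the terminal nitrogen of the azide. C7 is the methylene end of the alkene, and C8 carries a methyl group and a cyclobutyl group. The bonds N4-C7 and N6-C8 form, and N4, N3, N6, C8 and C7 end up in one ring of five atoms.

As drawn, from left to right, this step is a 1,3-dipolar cycloaddition of an azide to an alkene.

The forecaster reasoned that neither partner has electron-withdrawing activation. It expected a large frontier-orbital gap. It also expected the two alkyl groups on C8 to nudge the barrier upward. For the energy of the whole step, the forecaster reasoned that a carbon-carbon pi bond and the cumulated pi system of the azide would give way to two new sigma bonds. It expected an exothermic step, and it judged that the quaternary centre at C8 would add some cost.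

The level is ωB97M-V/def2-TZVP//B3LYP-D3(BJ)/def2-SVP in the gas phase, the energies are given in electronic energy and a barrier is counted from the separated molecules, unless something else is named. The calculation arrives at a barrier of 21.0 kcal/mol at ωB97M-V/def2-TZVP//B3LYP-D3(BJ)/def2-SVP in the gas phase, in electronic energy, above the separated molecules. On the height of this climb, the blind forecast of 27.0 kcal/mol for the barrier in electronic energy above the separated molecules at ωB97M-V/def2-TZVP//B3LYP-D3(BJ)/def2-SVP in the gas phase came out 6.0 kcal/mol too high.

The kinds of energy now follow one another for the same saddle point. Zero-point energy comes first, with a barrier of 21.9 kcal/mol at ωB97M-V/def2-TZVP//B3LYP-D3(BJ)/def2-SVP in the gas phase, in electronic energy with zero-point energy, above the separated molecules. Enthalpy comes next, with a barrier of 21.4 kcal/mol at ωB97M-V/def2-TZVP//B3LYP-D3(BJ)/def2-SVP in the gas phase, in enthalpy, above the separated molecules.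

The free energy of activation is the difference in Gibbs free energy between the saddle point and its starting point, the quantity that enters a rate. The harmonic treatment yields a barrier of 34.7 kcal/mol at ωB97M-V/def2-TZVP//B3LYP-D3(BJ)/def2-SVP in the gas phase, in free energy (harmonic, 1 atm), above the separated molecules. The change of standard state yields a barrier of 32.8 kcal/mol at ωB97M-V/def2-TZVP//B3LYP-D3(BJ)/def2-SVP in the gas phase, in free energy (harmonic, 1 M), above the separated molecules. The treatment of the low modes brings a barrier of 35.3 kcal/mol at ωB97M-V/def2-TZVP//B3LYP-D3(BJ)/def2-SVP in the gas phase, in free energy (low modes after Grimme, 1 atm), above the separated molecules. The same treatment at the other standard state brings a barrier of 33.4 kcal/mol at ωB97M-V/def2-TZVP//B3LYP-D3(BJ)/def2-SVP in the gas phase, in free energy (low modes after Grimme, 1 M), above the separated molecules.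

The geometries now stay fixed and the method changes. On the geometries optimised at B3LYP-D3(BJ)/def2-SVP, the saddle point's and those of the minima on both sides, the barrier in electronic energy above the separated molecules in the gas phase comes to 14.6 kcal/mol at B3LYP-D3(BJ)/def2-SVP, 20.2 kcal/mol at M06-2X/6-311+G(d,p), 18.4 kcal/mol at M06-2X/6-31G(d), 23.0 kcal/mol at ωB97X-D/def2-TZVP and 21.0 kcal/mol at ωB97M-V/def2-TZVP. Set against the level of the geometries, from B3LYP-D3(BJ)/def2-SVP to M06-2X/6-31G(d)//B3LYP-D3(BJ)/def2-SVP the barrier, counted from the separated molecules, rises by 3.8 kcal/mol; both barriers are in electronic energy in the gas phase. For the wider basis set of the same functional, from B3LYP-D3(BJ)/def2-SVP to M06-2X/6-311+G(d,p)//B3LYP-D3(BJ)/def2-SVP the barrier, counted from the separated molecules, rises by 5.6 kcal/mol; both barriers are in electronic energy in the gas phase. The last comparison reads across to another functional: from B3LYP-D3(BJ)/def2-SVP to ωB97X-D/def2-TZVP//B3LYP-D3(BJ)/def2-SVP the barrier, counted from the separated molecules, rises by 8.4 kcal/mol; both barriers are in electronic energy in the gas phase.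

The path then ends in the ring. The step has a reaction energy of -28.4 kcal/mol at ωB97M-V/def2-TZVP//B3LYP-D3(BJ)/def2-SVP in the gas phase, in electronic energy, between the minima at the two ends of the path. The level of the geometries has a reaction energy of -24.1 kcal/mol at B3LYP-D3(BJ)/def2-SVP in the gas phase, in electronic energy, between the minima at the two ends of the path. The relaxed molecules have a reaction energy of -32.8 kcal/mol at ωB97M-V/def2-TZVP//B3LYP-D3(BJ)/def2-SVP in the gas phase, in electronic energy, between the separate, relaxed molecules of the two sides. The blind forecast of -21.0 kcal/mol for the reaction energy in electronic energy between the separate, relaxed molecules of the two sides at ωB97M-V/def2-TZVP//B3LYP-D3(BJ)/def2-SVP in the gas phase came out 11.8 kcal/mol too high.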